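Start with the moving part: in each drawing below, a single bond links a benzene ring bearing a methoxy group to a five-membered ring. The step, each time, is the passage of two joined aromatic rings through one plane. Your question was how the climbs compare, and the drawings deserve a careful reading before any energy enters. OrbMol v2 (a neural network potential) yielded coordinates and energies.

Take the first, `[cH:7]1ccc[c:4]([c:9]1-[n:1]1[c:2](n[nH][c:8]1=O)[CH2:3]Cc1cccc(OC)c1)[O:6]C`, compound P. Its benzene ring sits on a nitrogen of a five-membered ring that holds a carbonyl group and a nitrogen carrying a hydrogen, and a two-carbon chain runs from that ring to a second benzene ring with its own methoxy group. Around N1-C9 of compound P, C2 bears a methylene carbon, C8 bears a carbonyl oxygen, C4 bears a methoxy group and C7 bears a hydrogen. In the flat form of compound P C2 lines up with C7, and C8 with C4. The twist of one ring against the other of compound P moves from about 60° through 2° in the transition state to about 60°. Where C2 of compound P passes C7, H3···H7 closes to 1.79 Å at the saddle point. A turn about C4-O6 of compound P comes with the motion.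

Now the second, `C(C)(C[c:13]1[c:12](-[c:16]2[cH:10]ccc[c:15]2[O:11]C)[s:14]c(c1C(=O)c1ccc(Cl)cc1)N)(C)C`, compound Q. Here the benzene ring sits on a five-membered ring containing sulfur, and that ring also carries an amino group and a ketone leading to a chlorine-bearing benzene ring. A methylene carbon on the same ring ends in a carbon with three methyl groups. Next to the axis of compound Q, C10 bears a hydrogen, C15 bears a methoxy group, S14 is bare and C13 bears a methylene carbon. At the saddle point C15 of compound Q faces S14 and C10 faces C13. The twist of one ring against the other of compound Q is about 60° in the form it leaves, 4° at the transition state and about 60° in the form it reaches. On the edge where C15 of compound Q faces S14, the closest contact at the transition state is O11···S14 at 2.56 Å.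

Last comes `[o:21]1cc([c:17]([CH2:20]O)[c:22]1-[c:23]1[c:19](O[CH3:18])c2CCCC(c2c[cH:24]1)(C)C)C`, compound R. Its benzene ring is fused to a saturated six-membered ring with two methyl groups on one carbon, and it sits on a five-membered ring containing oxygen. That oxygen ring also carries a methyl group and a hydroxymethyl group. Around C23-C22 of compound R, C24 bears a hydrogen, C19 bears a methoxy group, O21 is bare and C17 bears a methylene carbon. In the flat form of compound R C19 lines up with O21, and C24 with C17. At the saddle point the angle between the two ring planes of compound R comes to 2°; it is about 55° in the form it leaves and about 50° in the form it reaches. Where C19 of compound R passes O21, the nearest approach is H18···O21 at 2.51 Å. The group joined through C17-C20 of compound R turns as well.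

How, then, do the three barriers rank? Gas-phase electronic energy is meant, counted from the starting minimum. The calculation gives a barrier of 22.3 kcal/mol for compound P and a saddle point 10.0 kcal/mol above the start for compound Q. It also finds a climb of 3.8 kcal/mol to the saddle point for compound R. One starting conformer of each molecule was followed. End minus start of compound P is 0.3 kcal/mol, too little to call one the lower. The end of compound Q lies at 0.1 kcal/mol against the start, which counts as level. The end minus the start of compound R comes to 0.6 kcal/mol, and the two count as level. From the lowest barrier to the highest the order is compound R, compound Q, compound P. That order answers your question, and it comes with a caution. These are different molecules, so a gap in barrier need not come from the axis alone. Each drawing has its own five-membered ring and its own neighbours at the moving bond. A single transition state was located per molecule, and more may exist. All of these numbers trace to a single source. The potential was trained to match ωB97M-V with def2-TZVPD.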